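Which bonds change in the step `CC[C:4]1=[CH:1][C@@H:7](C)[C:6](=[O:5])[CH2:3]1>>CC[C:4](/[CH:1]=[CH:7]\C)=[CH2:3].[C-:6]#[O+:5]`, and how far apart do two kinds of calculation place its barrier?

The reactant `CC[C:4]1=[CH:1][C@@H:7](C)[C:6](=[O:5])[CH2:3]1` is a ketone with a ring of five atoms, one carbon-carbon double bond and one stereocentre. Its carbonyl carbon C6, with O5 as its oxygen, has two ring neighbours: C7, which bears a methyl group and one hydrogen, and C3, a methylene carbon. C7 is the stereocentre. Next to C7 stands C1, which bears one hydrogen, and next to C3 stands C4, which bears the ethyl group. C1 and C4 are joined by the ring's double bond. No atom of the reactant carries a formal charge.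

The step drawn here, read from left to right, is a cheletropic loss of carbon monoxide from a cyclic ketone to a diene.

Two bonds break, C7-C6 and C3-C6, and these are the two ring bonds at the carbonyl carbon. C6 departs with O5 as `[C-:6]#[O+:5]`, in which C6-O5 is drawn as a triple bond, with a formal minus charge on C6 and a formal plus charge on O5. The remaining changes are changes of bond order among atoms already joined. The ring's double bond C1-C4 drops to a single bond. C7-C1 rises to a double bond, and C4-C3 rises to a double bond. The diene `[CH2:3]=[C:4](/[CH:1]=[CH:7]\C)CC` is an open chain with no ring: C3 is now a methylene end, C4 keeps the ethyl group, and C7 bears the methyl group and one hydrogen, with the methyl group cis to C4 across the new double bond as drawn.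

The geometries come from B3LYP-D3(BJ)/def2-SVP; the barriers, electronic energies in the gas phase, count from the reactant at its lowest located minimum. This step's barrier is 58.3 kcal/mol at M06-2X/def2-TZVP and 60.6 kcal/mol at ωB97M-V/def2-TZVP: it moves by +2.3 kcal/mol. Eight of ten of the 378 steps of its class computed alike show a move between +2.0 kcal/mol and +2.7 kcal/mol, with a median of +2.4 kcal/mol: this step lies inside that span. Add the class's median to a barrier at M06-2X/def2-TZVP: in eight of ten or more of these steps the sum lay within 0.4 kcal/mol of the barrier at ωB97M-V/def2-TZVP; on a next step of the class allow for as much. Tried on this step: 60.7 kcal/mol expected, 60.6 kcal/mol found at ωB97M-V/def2-TZVP: off by 0.1 kcal/mol, inside the allowance.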